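One reactant, `C[C:1](=[O:9])/[CH:7]=[CH:4]/C(F)(F)F`, has C1 carrying a methyl group and the carbonyl oxygen O9, while C7 links C1 to C4, and C4 carries the trifluoromethyl group. The other, `[CH:5]1=[CH:2]CCC1`, is a ring of five carbons whose double bond joins C2 and C5, and each of these two atoms carries one hydrogen and is attached to a ring methylene. With labels, the step is `C[C:1](=[O:9])/[CH:7]=[CH:4]/C(F)(F)F.C1C[CH:2]=[CH:5]C1>>C[C:1]1=[CH:7][C@H:4](C(F)(F)F)[C@@H:2]2CCC[C@@H:5]2[O:9]1`. As drawn, from left to right, this step is a hetero-Diels-Alder reaction of a heterodiene with an alkene.

Reading the drawn structures, C4-C2 forms and O9-C5 forms. C1-O9 drops to a single bond, C7-C1 rises to a double bond, C4-C7 drops to a single bond, and C2-C5 drops to a single bond. At the saddle point the reacting atoms form a ring of six atoms, in the endo arrangement.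

The forecaster reasoned that the trifluoromethyl group on C4 would lower the accepting orbital of the heterodiene and aid bonding to the alkene. The forecaster expected the barrier to stand somewhat above that of an all-carbon analogue because the new carbon-oxygen bond would be weaker than a carbon-carbon bond and the new ring would contain an enol ether. The forecaster reasoned that two pi bonds would be traded for one carbon-carbon and one carbon-oxygen sigma bond. It expected a reaction that would release energy, though noticeably less than all-carbon cases would.

Putting a figure on the climb takes a convention. The level is ωB97M-V/def2-TZVP//B3LYP-D3(BJ)/def2-SVP in the gas phase, the energies are given in electronic energy and a barrier is counted from the separated molecules, unless something else is named. The calculation arrives at a barrier of 22.2 kcal/mol above the separated molecules, in electronic energy at ωB97M-V/def2-TZVP//B3LYP-D3(BJ)/def2-SVP in the gas phase. The blind forecast of 22.0 kcal/mol for the barrier in electronic energy above the separated molecules at ωB97M-V/def2-TZVP//B3LYP-D3(BJ)/def2-SVP in the gas phase lies 0.2 kcal/mol under the calculated value and counts as a hit.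

The same saddle point also carries a barrier of 26.6 kcal/mol above the complex of the two partners, in electronic energy at ωB97M-V/def2-TZVP//B3LYP-D3(BJ)/def2-SVP in the gas phase. The distance between the two zeros can be stated directly. Counted from the complex of the two partners the barrier in electronic energy at B3LYP-D3(BJ)/def2-SVP in the gas phase is 6.7 kcal/mol higher than counted from the separated molecules. The depth of the complex is no sharp number here: in a double-zeta basis close partners borrow each other's basis functions, and that lowers both the complex and the transition state by a few kcal/mol against the separated molecules.

The next variable is the method, applied to fixed structures. Level after level on the same structures (the saddle point and the minima on both sides, from B3LYP-D3(BJ)/def2-SVP), the barrier in electronic energy above the separated molecules in the gas phase reads 13.8 kcal/mol at B3LYP-D3(BJ)/def2-SVP, 13.4 kcal/mol at B3LYP-D3(BJ)/6-31G(d), 19.3 kcal/mol at B3LYP-D3(BJ)/def2-TZVP, 19.7 kcal/mol at M06-2X/6-311+G(d,p) and 22.2 kcal/mol at ωB97M-V/def2-TZVP. Read as a shift, from B3LYP-D3(BJ)/def2-SVP to B3LYP-D3(BJ)/6-31G(d)//B3LYP-D3(BJ)/def2-SVP the barrier, counted from the separated molecules, moves by 0.4 kcal/mol: the two values count as about the same; both barriers are in electronic energy in the gas phase. Next in the series, from B3LYP-D3(BJ)/def2-SVP to B3LYP-D3(BJ)/def2-TZVP//B3LYP-D3(BJ)/def2-SVP the barrier, counted from the separated molecules, rises by 5.5 kcal/mol; both barriers are in electronic energy in the gas phase. Closing the series, from B3LYP-D3(BJ)/def2-SVP to M06-2X/6-311+G(d,p)//B3LYP-D3(BJ)/def2-SVP the barrier, counted from the separated molecules, rises by 5.9 kcal/mol; both barriers are in electronic energy in the gas phase.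

The medium is the last thing varied. For acetonitrile, at B3LYP-D3(BJ)/def2-SVP, in electronic energy, a conductor-like polarizable continuum model of acetonitrile in place of the gas phase raises the barrier, counted from the separated molecules, by 1.6 kcal/mol, and at B3LYP-D3(BJ)/def2-SVP, in electronic energy, the SMD (solvation model based on density) continuum model of acetonitrile in place of the gas phase raises the barrier, counted from the separated molecules, by 2.5 kcal/mol. For toluene, at B3LYP-D3(BJ)/def2-SVP, in electronic energy, a conductor-like polarizable continuum model of toluene in place of the gas phase moves the barrier, counted from the separated molecules, by 0.9 kcal/mol: the two values count as about the same, and at B3LYP-D3(BJ)/def2-SVP, in electronic energy, the SMD (solvation model based on density) continuum model of toluene in place of the gas phase raises the barrier, counted from the separated molecules, by 2.3 kcal/mol.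

The path ends in the fused ring product. The step has a reaction energy of -30.8 kcal/mol between the minima at the two ends of the path, in electronic energy at ωB97M-V/def2-TZVP//B3LYP-D3(BJ)/def2-SVP in the gas phase. The same minima show a reaction energy of -29.3 kcal/mol between the minima at the two ends of the path, in electronic energy at B3LYP-D3(BJ)/def2-SVP in the gas phase. The two sides also have a reaction energy of -35.2 kcal/mol between the separate, relaxed molecules of the two sides, in electronic energy at ωB97M-V/def2-TZVP//B3LYP-D3(BJ)/def2-SVP in the gas phase. The blind forecast of -21.0 kcal/mol for the reaction energy in electronic energy between the separate, relaxed molecules of the two sides at ωB97M-V/def2-TZVP//B3LYP-D3(BJ)/def2-SVP in the gas phase lies 14.2 kcal/mol over the calculated value.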